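`CC(=O)O[C@H:3](C)[C:7](=O)[N:2]=[N+:6]=[N-:4]`

The bond to make is C3-N2 and the bonds to break are C3-C7 and N2-N6, as labelled in this drawing: `CC(=O)O[C@H:3](C)[C:7](=O)[N:2]=[N+:6]=[N-:4]>>CC(=O)O[C@H:3](C)[N:2]=[C:7]=O.[N:6]#[N:4]`. As drawn, from left to right, this step is a Curtius rearrangement. On the left stands a single molecule, an acyl azide. Its carbonyl carbon C7 holds a double bond to oxygen and a single bond to N2, which starts a chain of three nitrogens, N2, N6 and N4. In that chain N6 carries the formal positive charge and N4 the formal negative charge. The other neighbour of C7 is C3, a stereocentre as drawn, which carries a hydrogen, a methyl group and the oxygen of an acetate ester. On the right stand two molecules: the isocyanate `CC(=O)O[C@H:3](C)[N:2]=[C:7]=O` and dinitrogen `[N:6]#[N:4]`. C3 passes from C7 to N2. On this side N2 is bonded to C3 and C7. C7-N2 rises to a double bond, and C7 has two neighbours, N2 and its oxygen, each joined by a double bond. N6 and N4 make up the dinitrogen molecule: N6-N4, drawn double on the left, is a triple bond on the right, and neither atom carries a formal charge there. Both levels are run on one set of geometries, from B3LYP-D3(BJ)/def2-SVP; reaction energies are differences between the separate, relaxed molecules of the two sides; the energies are electronic, in the gas phase. This step's reaction energy is -47.5 kcal/mol at B3LYP-D3(BJ)/def2-SVP and -52.4 kcal/mol at B3LYP-D3(BJ)/def2-TZVP: the reaction energy shifts by -4.9 kcal/mol. Among the 224 steps counted for this class, the shift has its median at -4.8 kcal/mol; -5.4 kcal/mol to -4.5 kcal/mol holds eight of ten; among those counted, this step lies inside that span. With a further step of this class in hand, the reaction energy at B3LYP-D3(BJ)/def2-TZVP is estimated as the one at B3LYP-D3(BJ)/def2-SVP less 4.8 kcal/mol, usually to within 0.6 kcal/mol, as far as that span reaches from the median; that margin is on the change of level alone. Worked on this step, -47.5 kcal/mol less 4.8 kcal/mol makes -52.3 kcal/mol; the calculation at B3LYP-D3(BJ)/def2-TZVP has -52.4 kcal/mol, 0.1 kcal/mol away, inside the margin.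

How often such an estimate holds was counted on some computed cases of the class; for further cases it may hold less often.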